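Student: How high is the barrier when formic acid helps ethanol shed ethylene, and how close does a guess made from the structures alone come?

Let us begin with what the forecaster could see. It had the two reactants, `O[CH:9]=[O:6]` and `[CH3:2][CH2:8][OH:5]`, the two products, `[CH2:2]=[CH2:8]` and `O[CH:9]([OH:6])[OH:5]`, and the list of bonds that change. It saw no energy, no distance and no bond order of any kind.

Read the drawings yourself. O5 is the hydroxyl oxygen of ethanol and sits on C8. H2 is one of the hydrogens on the neighbouring carbon C2. In formic acid, C9 is doubly bonded to O6. Set the product drawings beside these. O5-C9 forms and H2-O6 forms. C2-H2 breaks and C8-O5 breaks. C8-C2 rises to a double bond, and C9-O6 drops to a single bond. The six atoms C2, H2, O6, C9, O5 and C8 make up a ring at the transition state.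

Now the reasoning behind the guesses. The forecaster reasoned that breaking a strong carbon-oxygen bond and an unactivated carbon-hydrogen bond would be costly. It reasoned that giving up the carbonyl double bond would add to that cost. The forecaster argued that a ring of six atoms should be kinder than a four-centre elimination. It thought that the methyl hydrogen was not acidic and that nothing in the gas phase would steady any charge, so it expected the barrier to stay high. The forecaster judged that a carbon bearing three hydroxyl groups would be a poor place to arrive at, so it expected the step to cost energy overall. The forecaster concluded that the transition state should therefore be late. It expected the bond from C8 to O5 to be well stretched there. It expected H2 to be more than half handed over to O6.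

Next, what the calculation gives, geometry before energy. The saddle point shows O5-C9 at 1.65 Å and H2-O6 at 1.34 Å and C2-H2 at 1.30 Å and C8-O5 at 1.95 Å at the transition state. A word on bookkeeping comes before any bond order: the bond orders are of Wiberg's kind, in the IAO basis and the charges are IAO charges, at B3LYP-D3(BJ)/def2-SVP on the data set's geometries. On how far the two forming bonds have come: O5-C9 has made 64% of its change in bond order at the transition state, and H2-O6 has made 40% of its change in bond order. For the two breaking bonds, C2-H2 has made 47% of its change in bond order, and C8-O5 has made 56% of its change in bond order. By these bond orders, the guess that H2 would be more than half handed over to O6 does not hold. Over the whole set, the four forming and breaking bonds have made 52% of their change in bond order on average. The calculation also gives a synchronicity of 0.89 at the transition state.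

The question of height needs a convention: barriers are counted from the separate reactants, each as the data set optimised it on its own; unless something else is named they are given in electronic energy, in the gas phase, at B3LYP-D3/TZVP. The energies are the RGD1 data set's own, at B3LYP-D3/TZVP; the set assigned the saddle point to this reaction with a trained classifier and reports no path followed from it at a DFT level; bond orders and charges are ours, at B3LYP-D3(BJ)/def2-SVP on the data set's geometries. With that fixed, the calculation gives a barrier of 54.9 kcal/mol in electronic energy at B3LYP-D3/TZVP in the gas phase (above the separate reactants, each as the data set optimised it on its own). Between the two sides it gives a reaction energy of 13.5 kcal/mol in electronic energy at B3LYP-D3/TZVP in the gas phase (between the molecules of the two sides, each as the data set optimised it on its own). For the way back it gives a 41.4 kcal/mol reverse barrier in electronic energy at B3LYP-D3/TZVP in the gas phase (above the separate products, each as the data set optimised it on its own).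

Now the verdicts, one guess at a time. On the height: the blind forecast of 45.0 kcal/mol for the barrier in electronic energy at B3LYP-D3/TZVP in the gas phase (above the separate reactants, each as the data set optimised it on its own) came out 9.9 kcal/mol too low. On the look of the saddle point: the blind forecast that the transition state would be late does not hold: the transition state is central. On the hydrogen and its new oxygen: the blind forecast of 1.30 Å for H2-O6 at the transition state came out 0.04 Å too short, which counts as a hit. On the breaking carbon-oxygen bond: the forecast of 2.00 Å for C8-O5 came out 0.05 Å too long, which counts as a hit. A second calculation, at the more reliable ωB97M-V/def2-TZVP//B3LYP-D3(BJ)/def2-SVP and with each molecule at its lowest located minimum, gives this step a forward barrier of 62.5 kcal/mol.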